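`CC(C)C[C@@:9]1(C)[CH:5]=[CH:2][CH2:1][S:3]1(=O)=O>>CC(C)C/[C:9](C)=[CH:5]/[CH:2]=[CH2:1].O=[S:3]=O`

`C[C@:9]1(c2cc(F)cc(F)c2)[CH:5]=[CH:2][CH2:1][S:3]1(=O)=O>>C/[C:9](c1cc(F)cc(F)c1)=[CH:5]\[CH:2]=[CH2:1].O=[S:3]=O`

Each of the two reactions drawn here, read from left to right, is a cheletropic loss of sulfur dioxide from a 3-sulfolene to a diene.

One change separates the two structures: the group on C9, isobutyl in the isobutyl member and 3,5-difluorophenyl in the 3,5-difluorophenyl member. The rest of the drawing is shared. Each reactant is a five-membered ring of four carbons and one sulfur, and the sulfur carries two oxygens as double bonds. Walking round the ring for my notes: S3 is bonded to C9, C9 to C5, C5 to C2 by the ring double bond, C2 to C1, and C1 back to S3. C9 also carries a methyl group, and C1 is a methylene carbon. In both reactions two bonds break, C9-S3 and C1-S3, and nothing forms between atoms that were apart in the ring. C9-C5 rises to a double bond. C2-C1 rises to a double bond. C5-C2 drops to a single bond. The changed group sits directly on C9, an atom that loses a bond here. The isobutyl group is attached through its methylene carbon. The 3,5-difluorophenyl group is attached through a ring carbon, with its two fluorines meta to that carbon. The products are an open diene chain running C9, C5, C2, C1, with the methyl and the changed group still on C9 and C1 as the methylene end, plus sulfur dioxide, which holds S3.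

The level B3LYP-D3(BJ)/def2-SVP and the gas phase hold for every barrier here; no lower barrier is named where the two lie within 1.0 kcal/mol; a barrier means, for both members, the height above the reactant at its lowest located minimum; no structure is optimised anew for the other kind of energy: geometries and harmonic frequencies are those of B3LYP-D3(BJ)/def2-SVP; to get the zero-point-corrected energy, the harmonic vibrations' zero-point energy is added to the electronic energy.

The barriers in electronic energy are 22.5 kcal/mol for the isobutyl member and 18.0 kcal/mol for the 3,5-difluorophenyl member; the gap is 4.5 kcal/mol, and the lower barrier is the 3,5-difluorophenyl member's.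

In the zero-point-corrected energy, the isobutyl member has a barrier of 20.6 kcal/mol and the 3,5-difluorophenyl member one of 16.1 kcal/mol, a gap of 4.5 kcal/mol with the 3,5-difluorophenyl member as the lower.

Between electronic energy and the zero-point-corrected energy the two barriers move by -1.9 kcal/mol (the isobutyl member) and -1.9 kcal/mol (the 3,5-difluorophenyl member); the gap, the 3,5-difluorophenyl member's barrier less the isobutyl member's, stays at -4.5 kcal/mol: no move, to the tenth.

For the 397 pairs counted in this class, which 293 reactions make up, a gap moves by 0.2 kcal/mol in the median where a barrier moves by 1.9 kcal/mol (sizes alone), and by 0.3 kcal/mol or less in eight pairs of ten; counted over the 225 pairs whose gap is called in electronic energy: the same order in the zero-point-corrected energy in 211, the other order in none, too close to call in 14; this pair is among those counted.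

For a further pair of this class, carry the gap over from electronic energy to the zero-point-corrected energy unchanged and allow 0.3 kcal/mol, which covers eight cases of ten; against a gap's 0.2 kcal/mol, a barrier's own median move is 1.9 kcal/mol: twice as much or more; the 0.3 kcal/mol comes from the spread of the gaps' moves and holds nothing of the error of the harmonic treatment.

For this pair the gap's move is 0.0 kcal/mol: within the 0.3 kcal/mol of eight in ten; the pair's order holds: the 3,5-difluorophenyl member has the lower barrier in electronic energy and in the zero-point-corrected energy.

How often such an estimate holds was counted on some computed cases of the class; for further cases it may hold less often.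

On the same geometries the more reliable ωB97M-V/def2-TZVP gives electronic barriers of 36.0 kcal/mol for the isobutyl member and 32.4 kcal/mol for the 3,5-difluorophenyl member.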